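A: What did the forecaster have to go on? Only the drawn structures, the two bonds that change, and the question. It saw no length, no charge and no energy from any calculation.

B: Then let us read the same drawing. The reactant is `C[NH:1][C+](N)[C+]([O-])[NH-:3]` and the product is `C/[N:1]=C(\N)C(=O)[NH2:3]`.

A: H1 sits on N1 in the reactant, and N1 also bears the methyl group. N3 is drawn with a negative formal charge. N1-H1 breaks and N3-H1 forms. Two carbon atoms stand between N1 and N3, so the reacting atoms close a ring of five atoms at the transition state.

B: And the drawn charges?

A: The reactant is drawn with two positive carbons, a negative oxygen and the negative N3. The product is drawn without formal charges, with a double bond from N1 to carbon and an amide group at N3.

B: How did the reasoning go from there to a barrier?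

A: The forecaster reasoned that the negative nitrogen should be a very basic place for the proton to land. It thought that the proton on the methyl-bearing nitrogen would be acidic, because that nitrogen was pictured as sharing its lone pair with a cationic carbon. The forecaster judged the charge-separated reactant to be high in energy beside the neutral, conjugated product. A low barrier was therefore expected, and its height was expected to come mainly from bending the ring of five atoms.

B: What about the look of the transition state?

A: The forecaster argued that a strong driving force should put the transition state close to the reactant. The breaking bond was expected to be only a little stretched, and the forming bond was expected to be still long.

The saddle point and the energies at ωB97X-D3/def2-TZVP are those of the data set of Grambow, Pattanaik and Green: electronic energies in the gas phase, each side as the set optimised it. The set checked that the motion of the imaginary mode fits the bonds that change and reports no path followed down from the saddle point. Bond orders (Wiberg, IAO basis) and IAO charges are ours, at B3LYP-D3(BJ)/def2-SVP on the set's geometries, as is any energy named at that level. The set lists the step the other way round, so the barrier at the set's level is counted from the set's energies of the saddle point and of the side told here as the reactant.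

B: Begin with the geometry. What does the breaking bond look like?

A: The optimised structures have N1-H1 measuring 1.02 Å in the reactant and N1-H1 measuring 1.21 Å at the transition state. On that length, the forecast of 1.14 Å for N1-H1 is 0.07 Å shorter than the calculated value and counts as a hit.

B: And the bond to N3?

A: At the saddle point the calculation finds N3-H1 measuring 1.39 Å, to be set beside N3-H1 measuring 1.01 Å in the product. The blind forecast of 1.48 Å for N3-H1 at the transition state is 0.09 Å longer than the calculated value and counts as a hit.

B: Lengths are one gauge. What do the bond orders say?

A: The saddle point shows N1-H1 with a bond order of 0.51 and N3-H1 with a bond order of 0.38. As shares of the whole change, N1-H1 has made 38% of its change in bond order, and N3-H1 has made 38% of its change in bond order.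

B: Does the charge on the three atoms differ between the two pictures?

A: For the receiving nitrogen the analysis has -0.63 e on N3 in the reactant and -0.57 e on N3 at the transition state. For the hydrogen it has 0.30 e on H1 in the reactant and 0.27 e on H1 at the transition state. N1 carries -0.25 e on N1 in the reactant and -0.29 e on N1 at the transition state.

B: Where does that place the transition state between the two sides?

A: As to its position, the blind forecast that the transition state would be early holds: this is an early transition state.

B: Now the energies. What separates the two sides?

A: The computed balance is a reaction energy that comes to -17.0 kcal/mol. For the way back there is a 22.6 kcal/mol reverse barrier above the product.

B: And the forward height?

A: In the forward direction the calculation gives a 5.5 kcal/mol barrier above the reactant. Regarding this height, the blind forecast of 6.0 kcal/mol for the barrier lies 0.5 kcal/mol over the calculated value and counts as a hit.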